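The question: which bonds change in the step `C[C@H:8]([CH3:6])[Se@:7](c1ccc(Cl)cc1)=[O:3]>>C[CH:8]=[CH2:6].Clc1ccc([Se:7][OH:3])cc1`, and what barrier does the calculation give for it?

As drawn, from left to right, this step is a selenoxide syn elimination.

In the reactant `CC(C)[Se@@](=O)c1ccc(Cl)cc1`, Se7 carries three groups: the doubly bonded O3, a chlorophenyl ring with its chlorine para to Se7, and the branched propyl group, attached through C8. C8 bears one hydrogen and two methyl groups. One of these methyl groups is C6, and H6 is one of its three hydrogens. The reactant is drawn with a defined configuration at Se7. H6 passes from C6 to O3: the H6-C6 bond breaks and the H6-O3 bond forms. The C8-Se7 bond breaks in the same step, and the propyl group leaves selenium. Se7-O3 drops to a single bond, and C6-C8 rises to a double bond, giving propene, `[CH2:6]=[CH:8]C`, in which the remaining methyl group stands on C8. The other product is `[OH:3][Se:7]c1ccc(Cl)cc1`, in which Se7 is bonded to the ring and to O3, and O3 bears the former H6.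

Every barrier is taken from the reactant at its lowest located minimum; nothing was optimised in a solvent model: the gas-phase geometries are kept, and the energy in such a model is computed on them as they are; every barrier here is an electronic energy at B3LYP-D3(BJ)/def2-SVP. For this step a barrier of 17.5 kcal/mol in the gas phase stands beside one of 19.8 kcal/mol in a conductor-like polarizable continuum model of acetonitrile: the change of medium shifts the barrier by +2.3 kcal/mol. Among the steps counted for the class, 134 in all, a median shift of +2.1 kcal/mol is found, and a span of +0.8 kcal/mol to +3.0 kcal/mol for eight of ten; this step is one of the counted; it lies within that span. Where a further step of this class comes in, the class's rule gives that step's barrier in the conductor-like model of acetonitrile as the one in the gas phase plus 2.1 kcal/mol, in most cases within 1.3 kcal/mol, the farthest that the span runs from its median; the margin tells how well the one medium's barrier can stand in for the other's, nothing on the continuum model's accuracy; more than half of the median shift is margin here (1.3 kcal/mol of 2.1 kcal/mol): the direction carries to a further step, the size much less so. Carried out on this step, the rule gives 17.5 kcal/mol plus 2.1 kcal/mol, that is 19.6 kcal/mol; the barrier computed in the conductor-like model of acetonitrile is 19.8 kcal/mol; the two lie 0.2 kcal/mol apart, inside the margin; with nothing added the gap would be 2.3 kcal/mol.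

How often such an estimate holds was counted on some computed cases of the class; for further cases it may hold less often.

With the geometries unchanged, a better level, ωB97M-V/def2-TZVP, gives this step a gas-phase barrier of 25.8 kcal/mol.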